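How high is the barrier for this step, and how far does that number differ from one level of theory to another?

Let us begin with the ring of atoms in which the bonds change, and with the step itself: `CC[CH:2]=[N+:7]=[N-:8].CC(C)(C)[C:1]#[C:4]C>>CC[C@H:2]1[N:7]=[N:8][C:1](C(C)(C)C)=[C:4]1C`. At the saddle point, C2, N7, N8, C1 and C4 are the reacting atoms, and they form a ring of five atoms. Now take the drawing slowly, one partner at a time. On the left, C2 carries an ethyl group and one hydrogen, and it is bound to N7, which is bound to the end nitrogen N8. In the other partner, C1 carries a tert-butyl group, C4 carries a methyl group, and a triple bond joins the two. The step drawn here, read from left to right, is a 1,3-dipolar cycloaddition of a diazo compound to an alkyne. Two bonds form: C2-C4 and N8-C1. C2-N7 drops to a single bond, and C4-C1 is drawn as a double bond on the right of the arrow.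

So two questions are open. How high does the saddle point stand above the complex? And what number does each level give for it?

The saddle point and the minima on both sides were optimised at B3LYP-D3(BJ)/def2-SVP, and every other level here is a single point on those geometries. Unless the sentence names something else, read every energy as electronic energy at B3LYP-D3(BJ)/def2-SVP in the gas phase and every barrier as measured from the complex of the two partners. At the level of the optimisation, the calculation finds a barrier that comes to 19.5 kcal/mol above the complex of the two partners, in electronic energy at B3LYP-D3(BJ)/def2-SVP in the gas phase. The path as a whole shows a -48.0 kcal/mol reaction energy between the minima at the two ends of the path, in electronic energy at B3LYP-D3(BJ)/def2-SVP in the gas phase.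

Next, let us change the basis set and keep the geometries. On those geometries, the calculation returns a barrier that comes to 18.4 kcal/mol above the complex of the two partners, in electronic energy at B3LYP-D3(BJ)/6-31G(d)//B3LYP-D3(BJ)/def2-SVP in the gas phase. The two ends of the path are then separated by a -50.6 kcal/mol reaction energy between the minima at the two ends of the path, in electronic energy at B3LYP-D3(BJ)/6-31G(d)//B3LYP-D3(BJ)/def2-SVP in the gas phase. Put as a shift, going from B3LYP-D3(BJ)/def2-SVP to B3LYP-D3(BJ)/6-31G(d)//B3LYP-D3(BJ)/def2-SVP, in electronic energy in the gas phase, lowers the barrier, counted from the complex of the two partners, by 1.1 kcal/mol.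

A second basis set comes next, on those geometries again. On the same geometries, the calculation now yields a barrier that comes to 20.6 kcal/mol above the complex of the two partners, in electronic energy at B3LYP-D3(BJ)/def2-TZVP//B3LYP-D3(BJ)/def2-SVP in the gas phase. For the ends of the path, there is a -43.4 kcal/mol reaction energy between the minima at the two ends of the path, in electronic energy at B3LYP-D3(BJ)/def2-TZVP//B3LYP-D3(BJ)/def2-SVP in the gas phase. As a shift, going from B3LYP-D3(BJ)/def2-SVP to B3LYP-D3(BJ)/def2-TZVP//B3LYP-D3(BJ)/def2-SVP, in electronic energy in the gas phase, raises the barrier, counted from the complex of the two partners, by 1.1 kcal/mol.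

The remaining level changes the functional and the basis set at once. On those geometries too, the calculation arrives at a barrier that comes to 21.5 kcal/mol above the complex of the two partners, in electronic energy at M06-2X/6-311+G(d,p)//B3LYP-D3(BJ)/def2-SVP in the gas phase. For the ends of the path, there is a -49.3 kcal/mol reaction energy between the minima at the two ends of the path, in electronic energy at M06-2X/6-311+G(d,p)//B3LYP-D3(BJ)/def2-SVP in the gas phase. As a shift, going from B3LYP-D3(BJ)/def2-SVP to M06-2X/6-311+G(d,p)//B3LYP-D3(BJ)/def2-SVP, in electronic energy in the gas phase, raises the barrier, counted from the complex of the two partners, by 2.0 kcal/mol.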